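Read the drawings first. The aldehyde is the same in both reactions, `COc1ccccc1[CH:6]=[O:2]`, with C6 as its carbonyl carbon, O2 as its carbonyl oxygen and an ortho-methoxyphenyl ring on C6. The other partner is a ketene, and that is where the two reactions part. In `C[CH:9]=[C:5]=O` the terminal carbon C9 carries a methyl group; in `O=[C:5]=[CH:9]Br` the same carbon carries a bromine. C5 is the central carbon of the ketene in both, bonded to C9 and to its own oxygen. Whole reaction for the methyl member: `C[CH:9]=[C:5]=O.COc1ccccc1[CH:6]=[O:2]>>COc1ccccc1[C@@H:6]1[C@H:9](C)[C:5](=O)[O:2]1`. For the bromo member: `O=[C:5]=[CH:9]Br.COc1ccccc1[CH:6]=[O:2]>>COc1ccccc1[C@H:6]1[C@@H:9](Br)[C:5](=O)[O:2]1`. What has to happen can be read off these. C9-C6 forms and C5-O2 forms, while C9-C5 drops to a single bond and C6-O2 drops to a single bond. The product as drawn has a four-membered ring with a carbonyl group on it.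

The one change sits directly on an atom that gains a bond: the group on C9, methyl in one member and bromo in the other. C5 is its direct neighbour.

From the structures alone the forecaster reasoned that O2 attacking C5 would be the event that counts. It reasoned that C9 would take on partial negative character as the cumulated system of the ketene gave way. The forecaster expected bromine to stabilize that charge by induction and to make C5 a better electrophile. A methyl group should do the opposite and should destabilize the charge on C9. The forecaster concluded that the bromo member would have the lower barrier and guessed how wide the gap would be.

Barriers are counted from the separated molecules; unless something else is named they are given in electronic energy, in the gas phase, at ωB97M-V/def2-TZVP//B3LYP-D3(BJ)/def2-SVP. The blind forecast that the bromo member would have the lower barrier holds: the barrier in electronic energy above the separated molecules at ωB97M-V/def2-TZVP//B3LYP-D3(BJ)/def2-SVP in the gas phase for the methyl member, 23.0 kcal/mol, is higher than that for the bromo member, 17.9 kcal/mol. On the size of that gap, the blind forecast of 3.5 kcal/mol for the gap by which the bromo member would lie below the other, both barriers taken in electronic energy above the separated molecules at ωB97M-V/def2-TZVP//B3LYP-D3(BJ)/def2-SVP in the gas phase, came out 1.6 kcal/mol too small, which counts as a hit. Counted member against member, the barrier in electronic energy above the separated molecules at ωB97M-V/def2-TZVP//B3LYP-D3(BJ)/def2-SVP in the gas phase of the methyl member lies 5.1 kcal/mol above that of the bromo member.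

Next, the transition states. By bond order is meant the Wiberg bond order in the IAO basis, by charge the IAO charge, at B3LYP-D3(BJ)/def2-SVP. The group stands on C9, and the bond that carbon makes is C9-C6. The other new bond is C5-O2, and the two are worth comparing within each member. C5-O2 is further along than C9-C6 at the transition state of the methyl member, and at the transition state of the bromo member, C9-C6 is less advanced than C5-O2. The transition state is early in both members. Laid side by side, the two members are about the same in the C9-C6 distance, the C5-O2 distance, the charge on C5, the charge on C6 and the charge on O2, all at the transition state. The one reacting atom missing from that list is C9, the carbon that bears the group. The charge on C9 at the transition state of the bromo member, -0.38 e, is more negative than that at the transition state of the methyl member, -0.27 e.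

Then where the step ends. The reaction energy in electronic energy between the separate, relaxed molecules of the two sides at ωB97M-V/def2-TZVP//B3LYP-D3(BJ)/def2-SVP in the gas phase for the methyl member, -34.0 kcal/mol, is higher than that for the bromo member, -35.6 kcal/mol. One last look at the barriers, now with the method that made the geometries: the barrier in electronic energy above the separated molecules at B3LYP-D3(BJ)/def2-SVP in the gas phase for the bromo member, 11.8 kcal/mol, is lower than that for the methyl member, 16.9 kcal/mol.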